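Question: which bonds are made and broken in the step `CCC(=O)[N:1]=[S:2](CC)[CH2:5][CH3:9]>>CCC(=O)[NH:1][S:2]CC.[CH2:5]=[CH2:9]`, and what sits at the reacting atoms?

Answer: H9-N1 has to form, while H9-C9 and C5-S2 have to break. As drawn, from left to right, this step is a syn elimination of a sulfilimine over five centres, the nitrogen taking the beta hydrogen, giving an alkene and a sulfenamide.

In the reactant `CCC(=O)[N:1]=[S:2](CC)[CH2:5][CH3:9]`, S2 carries three substituents as drawn: N1 through a double bond, and two ethyl groups through single bonds. One of these ethyl groups is the reacting one. Its methylene carbon C5 is bound to S2 and bears two hydrogens, and its methyl carbon C9 bears H9 beside two further hydrogens. N1 has no hydrogen in the reactant. Its second substituent is a propanoyl group, attached through the carbonyl carbon. No atom of the reactant carries a formal charge as drawn, and the same is true of both products.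

One molecule gives two. C9-C5 rises to a double bond, giving ethene, `[CH2:5]=[CH2:9]`, in which C5 and C9 each bear two hydrogens. The other product, `CC[S:2][NH:1]C(=O)CC`, has H9-N1 as its new bond: N1 bears the former H9, S2 and the propanoyl group, and S2, joined to N1 by a single bond, bears one ethyl group.

One level throughout, B3LYP-D3(BJ)/def2-SVP, geometries and harmonic frequencies included; 298.15 K, an ideal gas at 1 atm; in this class one molecule passes through the saddle point; each barrier is taken from the reactant at its lowest located minimum. Zero-point energy, thermal enthalpy and entropy all change on the way up; the first two changes, and minus the temperature times the third, make the electronic barrier a free energy of activation. A correction of -4.2 kcal/mol leads from this step's barrier of 24.8 kcal/mol in electronic energy to 20.6 kcal/mol in free energy. Four in five of 95 counted steps of the class show a correction from -4.2 kcal/mol to -3.1 kcal/mol, median -3.6 kcal/mol; this step's correction lies at the lower end of that range. Take 3.6 kcal/mol off a further step's electronic barrier to estimate its barrier in free energy; of the class's counted steps at least four in five lay within the margin, 0.6 kcal/mol. Tried on this step: 24.8 kcal/mol with 3.6 kcal/mol taken off comes to 21.2 kcal/mol; the calculation gives 20.6 kcal/mol: 0.6 kcal/mol off, inside the margin. This step's electronic barrier is better taken from ωB97M-V/def2-TZVP, which on the same geometries gives 35.8 kcal/mol.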